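For the step `FC(F)(F)[C@@H:8]([CH2:1][CH:2]=[CH2:5])[C:4](C(F)(F)F)=[CH2:6]>>FC(F)(F)/[CH:8]=[C:4](/C(F)(F)F)[CH2:6][CH2:5][CH:2]=[CH2:1]`, how high is the barrier, and what does the transition state look like?

The forecaster reasoned from the two ends of the step that the product should gain a trisubstituted alkene between C8 and C4 bearing both trifluoromethyl groups, while the reactant should hold only one terminal alkene and one disubstituted alkene. The step drawn here, read from left to right, is a Cope rearrangement. As drawn, C1-C8 breaks and C5-C6 forms. C2-C1 rises to a double bond, C8-C4 rises to a double bond, C5-C2 drops to a single bond and C4-C6 drops to a single bond. One trifluoromethyl group stands on C8 and the other on C4, and C5 and C6 are both methylene ends.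

The forecaster judged that the step should therefore be downhill, and that this should pull the transition state toward the reactant side. It reasoned that C1-C8 should be well advanced at the saddle point, and that the forming bond between two unsubstituted terminal carbons should lag behind it. It concluded that these opposing pulls should leave the transition state central, roughly midway between the two ends. The forecaster expected both bonds to be stretched at the saddle point, and it expected C5-C6 to be the longer of the two. The boat arrangement of the six carbons should suffer from eclipsing and from through-space repulsion of the central carbons. The forecaster expected that cost to put the barrier above what a chair would give.

The answer now passes to the calculation. What follows is electronic energy at ωB97M-V/def2-TZVP on geometries from B3LYP-D3(BJ)/def2-SVP in the gas phase, with each barrier counted from the reactant at its lowest located minimum, wherever nothing else is named. In the calculation the reacting atoms form a ring of six atoms in the boat shape. The path runs in one stage, and the saddle point carries a single imaginary frequency of 480i cm-1. For the height of the step, the computed result is a barrier that comes to 44.0 kcal/mol in electronic energy above the reactant at its lowest located minimum at ωB97M-V/def2-TZVP//B3LYP-D3(BJ)/def2-SVP in the gas phase. The blind forecast of 40.0 kcal/mol for the barrier in electronic energy above the reactant at its lowest located minimum at ωB97M-V/def2-TZVP//B3LYP-D3(BJ)/def2-SVP in the gas phase proved 4.0 kcal/mol too low.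

Next come the two bonds named in the drawing. The finished new bond has a C5-C6 distance of 1.55 Å at the product end of the path, and the optimised saddle point has a C5-C6 distance of 2.16 Å at the transition state. The forecast of 2.30 Å for C5-C6 proved 0.14 Å too long, which counts as a hit. The bond that opens starts with a C1-C8 distance of 1.55 Å at the reactant end of the path, and the saddle point has a C1-C8 distance of 2.21 Å at the transition state. On this second distance, the forecast of 2.05 Å for C1-C8 proved 0.16 Å too short. In the motion across the saddle point, of the stretching of the two forming and breaking bonds in the imaginary mode, C5-C6 makes up 53%.

The remaining question is how far the bonds have come. By bond order is meant the Wiberg bond order in the IAO basis, by charge the IAO charge, at B3LYP-D3(BJ)/def2-SVP. The saddle point shows a bond order of 0.43 for C5-C6 at the transition state and a bond order of 0.40 for C1-C8. One pair of the remaining bonds stands at a bond order of 1.47 for C2-C1 and a bond order of 1.40 for C8-C4. The other pair stands at a bond order of 1.46 for C5-C2 and a bond order of 1.43 for C4-C6. C5-C6 has made 44% of its change in bond order, and C1-C8 has made 59% of its change in bond order. The two forming and breaking bonds have made 51% of their change in bond order on average, and the step has a synchronicity of 0.85 at the transition state. The blind forecast that the transition state would be central holds: this is a central transition state.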